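`C[N+:7](C)(C)[N-:9][C:6](=[O:4])[CH2:1]C#N`

Structures first. N7 carries three methyl groups and the formal plus charge. N9 is bonded to N7 and carries the formal minus charge. N9 is also bonded to C6, the acyl carbon, and C6 has its double bond to O4. C6 holds C1, a methylene carbon, and C1 bears the cyano group. That is the whole reactant. I write the step down as drawn: `C[N+:7](C)(C)[N-:9][C:6](=[O:4])[CH2:1]C#N>>C[N:7](C)C.N#C[CH2:1][N:9]=[C:6]=[O:4]`.

The step drawn here, read from left to right, is a Curtius-type rearrangement of an N-acyl aminimide, the carbon group passing from the acyl carbon to nitrogen as the tertiary amine leaves.

Now I do the bookkeeping, atom by atom. C1-N9 forms. C1-C6 breaks. N9-N7 breaks. C6-N9 rises to a double bond. The three methyl groups stay on N7, so N7 leaves as a neutral tertiary amine. The cyano group stays on C1, so the second product has C1 on N9, N9 on C6, and O4 still on C6. I count the formal charges: plus and minus on the left, none on the right. Good. That settles the drawing. What stays open is how the three bonds move along the path, where the transition state lies and how high it stands. I take those one at a time.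

I fix my terms now. Energies are given in electronic energy at B3LYP-D3(BJ)/def2-SVP in the gas phase, unless something else is named, and a barrier is counted from the minimum at the reactant end of the path. Bond orders are Wiberg bond orders in the IAO basis.

On the climb I watch N9-N7, the bond to the departing amine, and C1-C6, the bond that C1 must give up. 24% into the stretch of the path in which the bonds change, the electronic energy at B3LYP-D3(BJ)/def2-SVP in the gas phase stands at 24.4 kcal/mol above the minimum at the reactant end of the path; C1-N9 is 2.22 Å long (bond order 0.08), C1-C6 is 1.69 Å long (0.74), N9-N7 is 1.89 Å long (0.64).

I stay with N9-N7 and set it against C1-N9. Do these two change together or one after the other? Along the path N9-N7 changes before C1-N9. Along the path the bonds change in one stage.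

Where does the transition state lie? The transition state comes at 49% of the stretch of the path in which the bonds change. How far have the three bonds come there? The three forming and breaking bonds have made 53% of their change in bond order at the transition state, on average: by that measure (under 40% early, over 60% late) it is central; where it lies on the way, in per cent of the stretch, is another measure. Which has come further there, N9-N7 or C1-N9? At the transition state, C1-N9 is less advanced than N9-N7.

Now the height of that saddle. The climb comes out as a barrier in electronic energy above the minimum at the reactant end of the path at B3LYP-D3(BJ)/def2-SVP in the gas phase that comes to 35.8 kcal/mol. Right beside it I set a barrier in electronic energy above the minimum at the reactant end of the path at ωB97M-V/def2-TZVP//B3LYP-D3(BJ)/def2-SVP in the gas phase that comes to 42.2 kcal/mol.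

Next I look at C1-N9, the new bond, and at N9-N7, the bond to the amine. 99% into the stretch of the path in which the bonds change, the electronic energy at B3LYP-D3(BJ)/def2-SVP in the gas phase stands at 1.9 kcal/mol above the minimum at the reactant end of the path; C1-N9 is 1.52 Å long (bond order 0.89), C1-C6 is 2.12 Å long (0.05), N9-N7 is 2.66 Å long (0.01). The point at 99% of that stretch is not the path's end: its energy stands 23.7 kcal/mol above the minimum at the product end of the path. The calculation finds a reaction energy in electronic energy between the minima at the two ends of the path at B3LYP-D3(BJ)/def2-SVP in the gas phase that comes to -21.8 kcal/mol.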